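I start with what is drawn: `C[N+:8](=[CH2:5])[C-:6](C#N)[CH:3]=[C:2](C)[CH3:10]>>C[N:8]([CH3:5])/[C:6](C#N)=[CH:3]\[C:2](C)=[CH2:10]`. N8 carries a methyl group and a positive formal charge, and it is double-bonded to the methylene carbon C5. N8 is also joined to C6, which has the negative formal charge and a cyano group on it. C6 is joined to C3, and C3 is double-bonded to C2. C2 bears two methyl groups. One of them is C10, and C10 holds H10.

As drawn, from left to right, this step is a [1,6] shift of hydrogen from a methyl group, cis to the dipole on the far carbon of the vinyl group, to the methylene end of a vinyl azomethine ylide, giving an N-methyl-1-aminodiene.

Now the bonds. H10-C5 forms. H10-C10 breaks. I walk along the chain for the rest of the drawing. C10-C2 rises to a double bond. C2-C3 drops to a single bond. C3-C6 rises to a double bond. N8-C5 drops to a single bond. In the product both formal charges are gone, and the nitrogen is neutral with two methyl groups on it. The cyano group stays on C6.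

That leaves me with questions. Where does H10 stand at the saddle point? How far has each of its two bonds come? Does the chain keep pace? What charge does H10 carry across? How high is the climb, and where does the step end?

I take the geometry. The calculation has an H10-C10 distance of 1.11 Å at the reactant end of the path and an H10-C5 distance of 1.11 Å at the product end of the path. Between those two ends, the optimised saddle point has H10-C5 at 1.45 Å and H10-C10 at 1.32 Å at the transition state.

Next I look past distances. By bond order is meant the Wiberg bond order in the IAO basis, by charge the IAO charge, at B3LYP-D3(BJ)/def2-SVP. At the saddle point I read a bond order of 0.40 for H10-C5 at the transition state and a bond order of 0.53 for H10-C10. H10-C5 has made 43% of its change in bond order, and H10-C10 has made 44% of its change in bond order. H10-C10 and H10-C5 are about equally far along at the transition state. The transition state is central.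

On to the chain. The saddle point carries a bond order of 1.29 for C10-C2 at the transition state, a bond order of 1.33 for C3-C6 and a bond order of 1.46 for C2-C3. The nitrogen end of the chain has a bond order of 1.24 for N8-C5. Along the path the bonds change in one stage.

And H10 itself? The computed charges are 0.13 e on H10 at the reactant end of the path and 0.13 e on H10 at the transition state.

Now the height of the climb. Unless something else is named, barriers are counted from the reactant at its lowest located minimum and given in electronic energy, in the gas phase, at ωB97M-V/def2-TZVP//B3LYP-D3(BJ)/def2-SVP. The calculation gives a 14.4 kcal/mol barrier at ωB97M-V/def2-TZVP//B3LYP-D3(BJ)/def2-SVP in the gas phase, in electronic energy, above the reactant at its lowest located minimum.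

Where does the step end? It closes with a reaction energy of -15.7 kcal/mol at ωB97M-V/def2-TZVP//B3LYP-D3(BJ)/def2-SVP in the gas phase, in electronic energy, between the reactant and the product, each at its lowest located minimum.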